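The 4-fluorophenyl member is drawn as `Fc1ccc([CH2:4]/[CH:9]=[CH:7]\[CH:2]=[CH:10]/[CH:5]=[CH2:6])cc1>>Fc1ccc(/[CH:4]=[CH:9]/[CH:7]=[CH:2]\[CH:10]=[CH:5]/[CH3:6])cc1`, and the dimethoxymethyl member as `COC(OC)[CH2:4]/[CH:9]=[CH:7]\[CH:2]=[CH:10]/[CH:5]=[CH2:6]>>COC(OC)/[CH:4]=[CH:9]/[CH:7]=[CH:2]\[CH:10]=[CH:5]/[CH3:6]`. Taken from left to right as drawn, the one reaction is a [1,7]-sigmatropic hydrogen shift and so is the other.

The single change between the two structures lies on C4: the 4-fluorophenyl member carries a benzene ring with fluorine opposite the point of attachment, and the dimethoxymethyl member carries a carbon bearing two methoxy groups. The left-hand side of each reaction has a saturated C4 bearing H4, joined through a seven-carbon chain with three alternating double bonds to a methylene end at C6. The right-hand side has the same chain of carbons, with C4 now an alkene carbon and C6 a methyl end. The right-hand side has H4-C6, absent on the left-hand side, and H4-C4 is lost. C4-C9 rises to a double bond, as do C7-C2 and C10-C5. C9-C7 drops to a single bond, as do C2-C10 and C5-C6. These changes are the same in both members. The changed group sits directly on an atom whose bonds change, on both sides: on the left-hand side on the carbon holding H4, on the right-hand side on the carbon of C4-C9, six bonds along the chain from C6.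

The same structures, those optimised in the gas phase, are used in both media; either member's reaction energy is a difference between the reactant and the product, each at its lowest located minimum: right-hand side less left-hand side; what is compared throughout is the electronic reaction energy at B3LYP-D3(BJ)/def2-SVP; reaction energies are ranked with their signs, the more negative being the lower, and not ranked at 1.0 kcal/mol or less apart. In the gas phase the 4-fluorophenyl member shows a reaction energy of -7.8 kcal/mol, the dimethoxymethyl member one of -1.0 kcal/mol; the two differ by 6.8 kcal/mol, with the 4-fluorophenyl member the lower. The 4-fluorophenyl member has a reaction energy of -8.0 kcal/mol in a conductor-like polarizable continuum model of acetonitrile, the dimethoxymethyl member one of -1.6 kcal/mol: a difference of 6.4 kcal/mol, and the 4-fluorophenyl member lies lower. Run the dimethoxymethyl member's reaction forwards and the 4-fluorophenyl member's backwards, on paper: the energy of that exchange is the dimethoxymethyl member's reaction energy less the 4-fluorophenyl member's. As the medium changes, the 4-fluorophenyl member's reaction energy shifts by -0.2 kcal/mol, the dimethoxymethyl member's by -0.6 kcal/mol; that takes the difference from +6.8 kcal/mol to +6.4 kcal/mol: a change of 0.4 kcal/mol. In this class, where 140 pairs of 63 reactions are counted, 0.2 kcal/mol is the median size of a difference's change, 0.2 kcal/mol that of a reaction energy's shift; in eight pairs out of ten the change is 0.6 kcal/mol or less; a lower member is named in the gas phase in 90 pairs; in the conductor-like model of acetonitrile that member stays lower in 87, gives way in none, and the call is too close in 3; this pair was itself counted. For a pair of the class that was not counted, carry the difference in the gas phase over unchanged; eight times out of ten the difference in the conductor-like model of acetonitrile lies within 0.6 kcal/mol of that; the lower member stays the lower in 87 of 90 pairs that can be ranked; here the difference is no steadier than a single reaction energy, whose median shift is 0.2 kcal/mol against 0.2 kcal/mol; the accuracy of the continuum model is not what these counts test. This pair: a change of 0.4 kcal/mol in the difference, within the 0.6 kcal/mol that covers eight pairs in ten; the 4-fluorophenyl member stays the lower member, in the gas phase and in the conductor-like model of acetonitrile.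

How often such an estimate holds was counted on some computed cases of the class; for further cases it may hold less often.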